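`C[C:9]1=[C:5](C)[C@H:7](c2ccoc2)[C:6]1=O`

Look at the ring you are about to open: it has four carbons. C6 is the carbonyl carbon. Its neighbour C7 carries one hydrogen and a furan ring. C5 and C9 each carry a methyl group, and these two atoms share the ring double bond. Here is the step as drawn: `C[C:9]1=[C:5](C)[C@H:7](c2ccoc2)[C:6]1=O>>C[C:9](/[C:5](C)=[CH:7]\c1ccoc1)=[C:6]=O`.

The step drawn here, read from left to right, is an electrocyclic ring opening of a cyclobutenone to a vinylketene.

Now read across the arrow. C6-C7 breaks, C5-C7 rises to a double bond, C9-C5 drops to a single bond, and C6-C9 rises to a double bond. C6 ends as the central carbon of the ketene, bonded to C9 and to its oxygen.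

What would you expect from these structures alone? The forecaster reasoned that the furan ring on C7 would delocalize the partial radical or carbanionic character developing there, lowering the barrier. The forecaster reasoned that opening the ring would release energy. It argued that the new C5-C7 double bond would gain conjugation with the ketene and with the furan ring. Against this, the forecaster thought a ketene less stable than a cyclic ketone. The forecaster concluded that the vinylketene would lie uphill of the cyclobutenone.

So how high is the barrier? For the numbers that come now, barriers are counted from the minimum at the reactant end of the path; unless something else is named they are given in electronic energy, in the gas phase, at ωB97M-V/def2-TZVP//B3LYP-D3(BJ)/def2-SVP. The calculation gives a barrier in electronic energy above the minimum at the reactant end of the path at ωB97M-V/def2-TZVP//B3LYP-D3(BJ)/def2-SVP in the gas phase that comes to 32.2 kcal/mol. The blind forecast of 28.0 kcal/mol for the barrier in electronic energy above the minimum at the reactant end of the path at ωB97M-V/def2-TZVP//B3LYP-D3(BJ)/def2-SVP in the gas phase came out 4.2 kcal/mol too low.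

But which energy do you mean when you say barrier? Zero-point energy is the energy that every vibration of a molecule keeps even in its lowest state. With that term included, you arrive at a barrier in electronic energy with zero-point energy above the minimum at the reactant end of the path at ωB97M-V/def2-TZVP//B3LYP-D3(BJ)/def2-SVP in the gas phase that comes to 30.4 kcal/mol. Enthalpy brings a barrier in enthalpy above the minimum at the reactant end of the path at ωB97M-V/def2-TZVP//B3LYP-D3(BJ)/def2-SVP in the gas phase that comes to 30.5 kcal/mol. Free energy comes next, with a barrier in free energy (harmonic, 1 atm) above the minimum at the reactant end of the path at ωB97M-V/def2-TZVP//B3LYP-D3(BJ)/def2-SVP in the gas phase that comes to 30.6 kcal/mol. Handling the low modes the other way yields a barrier in free energy (low modes after Grimme, 1 atm) above the minimum at the reactant end of the path at ωB97M-V/def2-TZVP//B3LYP-D3(BJ)/def2-SVP in the gas phase that comes to 30.4 kcal/mol. The standard state comes last, and there you find a barrier in free energy (harmonic, 1 M) above the minimum at the reactant end of the path at ωB97M-V/def2-TZVP//B3LYP-D3(BJ)/def2-SVP in the gas phase that comes to 30.6 kcal/mol and a barrier in free energy (low modes after Grimme, 1 M) above the minimum at the reactant end of the path at ωB97M-V/def2-TZVP//B3LYP-D3(BJ)/def2-SVP in the gas phase that comes to 30.4 kcal/mol.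

Now keep the geometries and change the method. The barrier in electronic energy above the minimum at the reactant end of the path in the gas phase, always with the saddle point and the minima on both sides as optimised at B3LYP-D3(BJ)/def2-SVP, comes to 28.0 kcal/mol at B3LYP-D3(BJ)/def2-SVP, 31.2 kcal/mol at PBE0-D3(BJ)/def2-SVP, 34.1 kcal/mol at ωB97X-D/def2-SVP, 32.8 kcal/mol at ωB97X-D/def2-TZVP and 32.2 kcal/mol at ωB97M-V/def2-TZVP. How far does each one move from the level of the geometries? Set against B3LYP-D3(BJ)/def2-SVP, PBE0-D3(BJ)/def2-SVP//B3LYP-D3(BJ)/def2-SVP raises the barrier, counted from the minimum at the reactant end of the path, by 3.2 kcal/mol, both in electronic energy in the gas phase. Set against B3LYP-D3(BJ)/def2-SVP, ωB97X-D/def2-SVP//B3LYP-D3(BJ)/def2-SVP raises the barrier, counted from the minimum at the reactant end of the path, by 6.1 kcal/mol, both in electronic energy in the gas phase. Set against B3LYP-D3(BJ)/def2-SVP, ωB97X-D/def2-TZVP//B3LYP-D3(BJ)/def2-SVP raises the barrier, counted from the minimum at the reactant end of the path, by 4.8 kcal/mol, both in electronic energy in the gas phase.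

Last, surround the molecule with a continuum. Going from the gas phase to a conductor-like polarizable continuum model of acetonitrile at B3LYP-D3(BJ)/def2-SVP, in electronic energy, raises the barrier, counted from the minimum at the reactant end of the path, by 1.2 kcal/mol, and going from the gas phase to the SMD (solvation model based on density) continuum model of acetonitrile at B3LYP-D3(BJ)/def2-SVP, in electronic energy, raises the barrier, counted from the minimum at the reactant end of the path, by 1.4 kcal/mol. For the second solvent, going from the gas phase to a conductor-like polarizable continuum model of toluene at B3LYP-D3(BJ)/def2-SVP, in electronic energy, moves the barrier, counted from the minimum at the reactant end of the path, by 0.7 kcal/mol, which counts as about the same. Its other model gives a further answer: going from the gas phase to the SMD (solvation model based on density) continuum model of toluene at B3LYP-D3(BJ)/def2-SVP, in electronic energy, raises the barrier, counted from the minimum at the reactant end of the path, by 1.2 kcal/mol.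

Where does the step lead? It ends with a reaction energy in electronic energy between the minima at the two ends of the path at ωB97M-V/def2-TZVP//B3LYP-D3(BJ)/def2-SVP in the gas phase that comes to 6.2 kcal/mol. The blind forecast of 3.0 kcal/mol for the reaction energy in electronic energy between the minima at the two ends of the path at ωB97M-V/def2-TZVP//B3LYP-D3(BJ)/def2-SVP in the gas phase came out 3.2 kcal/mol too low. The same path also has a reaction energy in electronic energy between the minima at the two ends of the path at B3LYP-D3(BJ)/def2-SVP in the gas phase that comes to 3.5 kcal/mol.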